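`C[N+:2](=[CH2:6])[N-:3]C(=O)C(F)(F)F.CCOC[C:8]#[CH:5]>>CCOC[C:8]1=[CH:5][N:3](C(=O)C(F)(F)F)[N:2](C)[CH2:6]1`

`COC(=O)[N-:3][N+:2](C)=[CH2:6].CCOC[C:8]#[CH:5]>>CCOC[C:8]1=[CH:5][N:3](C(=O)OC)[N:2](C)[CH2:6]1`

The two reactions shown share their class: either one, taken from left to right as drawn, is a 1,3-dipolar cycloaddition of an azomethine imine to an alkyne.

The trifluoromethyl member carries a trifluoromethyl group where the methoxy member carries a methoxy group, on the carbonyl carbon bonded to N3. The left-hand side of each reaction holds two molecules. One is the azomethine imine: N2 bears a methyl group and a formal positive charge and is joined by a double bond to the methylene carbon C6, while N3, bonded to N2, bears the acyl substituent and a formal negative charge. The other is an alkyne whose terminal carbon C5 is triple-bonded to C8, and C8 bears an ethoxymethyl group. The right-hand side of each reaction holds one molecule, with a five-membered ring of N2, N3, C5, C8 and C6. Two bonds form, C6-C8 and N3-C5, and they close this ring. C6-N2 drops to a single bond. C8-C5, a triple bond on the left, is a double bond on the right. The formal charges on N2 and N3 are gone. On both sides the changed group sits further off: it is bonded to the carbonyl carbon, that carbon is next to N3, and N3 is an atom whose bonds change.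

The reaction energies compared come from the single level B3LYP-D3(BJ)/def2-SVP, for the gas phase; the structures of reactants and products were optimised once, at B3LYP-D3(BJ)/def2-SVP, and their harmonic frequencies come from that level too; which member has the lower, that is the more negative, reaction energy is said only for differences above 1.0 kcal/mol; right-hand side less left-hand side, taken between the separate, relaxed molecules of the two sides: that is either member's reaction energy; in the free energies the temperature is 298.15 K and each molecule is an ideal gas at 1 atm; where two molecules become one, the free motion of two is traded for vibration in one, and the entropy so lost puts the reaction energy in free energy above the electronic one. In electronic energy the reaction energy of the trifluoromethyl member is -62.2 kcal/mol and that of the methoxy member -70.4 kcal/mol: the methoxy member is lower in reaction energy by 8.2 kcal/mol. The trifluoromethyl member's reaction energy in free energy amounts to -44.0 kcal/mol, the methoxy member's to -52.9 kcal/mol: the methoxy member is lower in reaction energy by 8.9 kcal/mol. The difference, the methoxy member's reaction energy less the trifluoromethyl member's, is itself a reaction energy: that of a formal exchange, the methoxy member's reaction run forwards and the trifluoromethyl member's run backwards. The shifts from electronic energy to free energy are +18.2 kcal/mol (the trifluoromethyl member) and +17.5 kcal/mol (the methoxy member): the difference goes from -8.2 kcal/mol to -8.9 kcal/mol, a change of 0.7 kcal/mol. Within the class (263 counted pairs from 257 reactions), the median shift of a reaction energy is 18.0 kcal/mol in size, the median change of a difference 0.5 kcal/mol; eight in ten differences change by 1.0 kcal/mol or less; ranking is possible in electronic energy for 197 pairs: in free energy the ranking comes out the same in 194, opposite in none, too close to call in 3; the pairs counted for the class include this pair. If a further pair from the class is to be judged, estimate the difference in free energy by the one in electronic energy; eight times out of ten the two lie within 1.0 kcal/mol; in 194 of the 197 ranked pairs the lower member stays the same; for a single reaction energy the median shift is 18.0 kcal/mol: at least twice a difference's 0.5 kcal/mol; the 1.0 kcal/mol reflects how the differences scatter, not how accurate the harmonic treatment is. Held against that rule, this pair's difference changes by 0.7 kcal/mol, within the rule's 1.0 kcal/mol; in electronic energy as in free energy, the lower reaction energy belongs to the methoxy member.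

How often such an estimate holds was counted on some computed cases of the class; for further cases it may hold less often.

The electronic reaction energies are better taken from ωB97M-V/def2-TZVP, which on the same geometries gives -59.2 kcal/mol for the trifluoromethyl member and -68.4 kcal/mol for the methoxy member.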